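How high is the barrier of the step `CC[C:1](=[O:5])/[C:8](OC(F)(F)F)=[C:7](/C)[O:6][C:2](C)=O>>CC/[C:1]([O:5][C:2](C)=O)=[C:8](\OC(F)(F)F)[C:7](C)=[O:6]`, and how far does that number move with the kind of energy and the level of theory?

C1 carries an ethyl group and the carbonyl oxygen O5. C8, the central carbon, carries the trifluoromethoxy group and is joined to both C1 and C7. C7 carries a methyl group and O6, and O6 bears the acetyl carbon C2. As drawn, O5-C2 forms and O6-C2 breaks. C8-C7 drops to a single bond and C1-C8 rises to a double bond, while C7-O6 rises to a double bond and O5-C1 drops to a single bond. As drawn, from left to right, this step is a 1,5-shift of an acyl group between the two oxygens of an enol ester of a 1,3-dicarbonyl compound.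

The forecaster pictured C2 as tetrahedral at the saddle point, with partial bonds to O5 and O6. It reasoned that O5 was only weakly basic, and it judged the tetrahedral arrangement high in energy. The forecaster expected the trifluoromethoxy group on C8 to raise the barrier a little. From the structures one would expect a steep climb for an uncatalysed step in the gas phase. The forecaster reasoned that the two sides were near mirror images, with an ethyl ketone on one side and a methyl ketone on the other. It thought the ethyl ketone marginally better stabilised, so the product should lie very slightly above the reactant and close to thermoneutral.

To answer the question, what follows is electronic energy at ωB97M-V/def2-TZVP on geometries from B3LYP-D3(BJ)/def2-SVP in the gas phase wherever nothing else is named, with each barrier counted from the reactant at its lowest located minimum. The calculation finds a barrier in electronic energy above the reactant at its lowest located minimum at ωB97M-V/def2-TZVP//B3LYP-D3(BJ)/def2-SVP in the gas phase that comes to 14.9 kcal/mol. The blind forecast of 29.0 kcal/mol for the barrier in electronic energy above the reactant at its lowest located minimum at ωB97M-V/def2-TZVP//B3LYP-D3(BJ)/def2-SVP in the gas phase came out 14.1 kcal/mol too high.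

The next question is what happens when the kind of energy changes. Zero-point energy is the vibrational energy that a molecule retains even in its lowest vibrational state. With that term included, the step shows a barrier in electronic energy with zero-point energy above the reactant at its lowest located minimum at ωB97M-V/def2-TZVP//B3LYP-D3(BJ)/def2-SVP in the gas phase that comes to 14.5 kcal/mol. Enthalpy comes next, with a barrier in enthalpy above the reactant at its lowest located minimum at ωB97M-V/def2-TZVP//B3LYP-D3(BJ)/def2-SVP in the gas phase that comes to 13.9 kcal/mol. Free energy brings a barrier in free energy (harmonic, 1 atm) above the reactant at its lowest located minimum at ωB97M-V/def2-TZVP//B3LYP-D3(BJ)/def2-SVP in the gas phase that comes to 15.5 kcal/mol. The Grimme treatment of the low modes gives a barrier in free energy (low modes after Grimme, 1 atm) above the reactant at its lowest located minimum at ωB97M-V/def2-TZVP//B3LYP-D3(BJ)/def2-SVP in the gas phase that comes to 15.2 kcal/mol. The change of standard state leaves a barrier in free energy (harmonic, 1 M) above the reactant at its lowest located minimum at ωB97M-V/def2-TZVP//B3LYP-D3(BJ)/def2-SVP in the gas phase that comes to 15.5 kcal/mol and, with the Grimme treatment, a barrier in free energy (low modes after Grimme, 1 M) above the reactant at its lowest located minimum at ωB97M-V/def2-TZVP//B3LYP-D3(BJ)/def2-SVP in the gas phase that comes to 15.2 kcal/mol.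

The level of theory is the remaining variable. Keeping the structures of the saddle point and of the minima on both sides as B3LYP-D3(BJ)/def2-SVP gave them, the barrier in electronic energy above the reactant at its lowest located minimum in the gas phase is 12.7 kcal/mol at B3LYP-D3(BJ)/def2-SVP, 17.4 kcal/mol at M06-2X/6-31G(d), 12.5 kcal/mol at PBE0-D3(BJ)/def2-TZVP, 15.5 kcal/mol at ωB97X-D/def2-TZVP and 14.9 kcal/mol at ωB97M-V/def2-TZVP. Among the shifts, set against B3LYP-D3(BJ)/def2-SVP, M06-2X/6-31G(d)//B3LYP-D3(BJ)/def2-SVP raises the barrier, counted from the reactant at its lowest located minimum, by 4.8 kcal/mol, both in electronic energy in the gas phase. Next, set against B3LYP-D3(BJ)/def2-SVP, ωB97X-D/def2-TZVP//B3LYP-D3(BJ)/def2-SVP raises the barrier, counted from the reactant at its lowest located minimum, by 2.8 kcal/mol, both in electronic energy in the gas phase. Finally, set against B3LYP-D3(BJ)/def2-SVP, PBE0-D3(BJ)/def2-TZVP//B3LYP-D3(BJ)/def2-SVP moves the barrier, counted from the reactant at its lowest located minimum, by 0.2 kcal/mol, which counts as about the same, both in electronic energy in the gas phase.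

The step leads to the methyl ketone. The path ends with a 0.9 kcal/mol reaction energy in electronic energy between the minima at the two ends of the path at ωB97M-V/def2-TZVP//B3LYP-D3(BJ)/def2-SVP in the gas phase. The step also shows a 0.9 kcal/mol reaction energy in electronic energy between the minima at the two ends of the path at B3LYP-D3(BJ)/def2-SVP in the gas phase. The two sides have a 0.2 kcal/mol reaction energy in electronic energy between the separate, relaxed molecules of the two sides at ωB97M-V/def2-TZVP//B3LYP-D3(BJ)/def2-SVP in the gas phase. The blind forecast of 1.0 kcal/mol for the reaction energy in electronic energy between the separate, relaxed molecules of the two sides at ωB97M-V/def2-TZVP//B3LYP-D3(BJ)/def2-SVP in the gas phase came out 0.8 kcal/mol too high, which counts as a hit.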